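`C[CH:3](C)[S:9][S@:5](CC#N)=[O:7]`

Notes to self on this saddle point, so I can find the logic again later. Start with the left side. C3 carries two methyl groups and H3, and its fourth bond goes to S9. S9 is joined to S5, and S5 carries O7, drawn with a double bond, plus a methylene that ends in the cyano group. The step as drawn: `C[CH:3](C)[S:9][S@:5](CC#N)=[O:7]>>C[C:3](C)=[S:9].N#CC[S:5][OH:7]`

As drawn, from left to right, this step is a syn elimination of a thiosulfinate over five centres, giving a thiocarbonyl compound and a sulfenic acid.

On the right, C3 and S9 stand in one molecule, and S5, O7 and H3 in the other. Reading across the arrow, H3-O7 forms, H3-C3 breaks and S9-S5 breaks. C3-S9 rises to a double bond and S5-O7 drops to a single bond. At the saddle point the reacting atoms C3, H3, O7, S5 and S9 form a ring of five atoms.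

That saddle point and the minima on both sides were optimised at B3LYP-D3(BJ)/def2-SVP in the gas phase. Every other level here is a single point on those geometries. How high is the barrier at the level of the geometry? How far does the number differ from level to level, and what happens to the reaction energy?

Unless the sentence names something else, read every energy as electronic energy at B3LYP-D3(BJ)/def2-SVP in the gas phase and every barrier as measured from the reactant at its lowest located minimum.

The starting value is a 17.7 kcal/mol barrier at B3LYP-D3(BJ)/def2-SVP in the gas phase, in electronic energy, above the reactant at its lowest located minimum. Between the two sides lies a reaction energy of 10.1 kcal/mol at B3LYP-D3(BJ)/def2-SVP in the gas phase, in electronic energy, between the separate, relaxed molecules of the two sides.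

Begin with the one other level that shares its basis set with the level of the geometry. Here the calculation has an 18.1 kcal/mol barrier at PBE0-D3(BJ)/def2-SVP//B3LYP-D3(BJ)/def2-SVP in the gas phase, in electronic energy, above the reactant at its lowest located minimum. For the reaction itself it has a reaction energy of 12.1 kcal/mol at PBE0-D3(BJ)/def2-SVP//B3LYP-D3(BJ)/def2-SVP in the gas phase, in electronic energy, between the separate, relaxed molecules of the two sides. With B3LYP-D3(BJ)/def2-SVP as the reference, PBE0-D3(BJ)/def2-SVP//B3LYP-D3(BJ)/def2-SVP moves the barrier, counted from the reactant at its lowest located minimum, by no more than 0.4 kcal/mol, in electronic energy in the gas phase: the two values count as about the same.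

Now a pair of levels that share one functional and differ in basis set. The saddle point of the step comes out with a 22.5 kcal/mol barrier at M06-2X/6-311+G(d,p)//B3LYP-D3(BJ)/def2-SVP in the gas phase, in electronic energy, above the reactant at its lowest located minimum. The two sides are separated by a reaction energy of 3.4 kcal/mol at M06-2X/6-311+G(d,p)//B3LYP-D3(BJ)/def2-SVP in the gas phase, in electronic energy, between the separate, relaxed molecules of the two sides. With B3LYP-D3(BJ)/def2-SVP as the reference, M06-2X/6-311+G(d,p)//B3LYP-D3(BJ)/def2-SVP gives a barrier, counted from the reactant at its lowest located minimum, that is 4.8 kcal/mol higher, in electronic energy in the gas phase.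

The other member of the pair brings a 28.4 kcal/mol barrier at M06-2X/def2-TZVP//B3LYP-D3(BJ)/def2-SVP in the gas phase, in electronic energy, above the reactant at its lowest located minimum. A reaction energy of 12.8 kcal/mol at M06-2X/def2-TZVP//B3LYP-D3(BJ)/def2-SVP in the gas phase, in electronic energy, between the separate, relaxed molecules of the two sides stands beside it. With B3LYP-D3(BJ)/def2-SVP as the reference, M06-2X/def2-TZVP//B3LYP-D3(BJ)/def2-SVP gives a barrier, counted from the reactant at its lowest located minimum, that is 10.7 kcal/mol higher, in electronic energy in the gas phase.

One functional remains. It yields a 24.0 kcal/mol barrier at ωB97X-D/6-311+G(d,p)//B3LYP-D3(BJ)/def2-SVP in the gas phase, in electronic energy, above the reactant at its lowest located minimum. The reaction itself carries a reaction energy of 4.3 kcal/mol at ωB97X-D/6-311+G(d,p)//B3LYP-D3(BJ)/def2-SVP in the gas phase, in electronic energy, between the separate, relaxed molecules of the two sides. With B3LYP-D3(BJ)/def2-SVP as the reference, ωB97X-D/6-311+G(d,p)//B3LYP-D3(BJ)/def2-SVP gives a barrier, counted from the reactant at its lowest located minimum, that is 6.3 kcal/mol higher, in electronic energy in the gas phase.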